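The forecaster thought at once of the weak nitrogen-oxygen bond of the five-membered ring on seeing the structures. The step as drawn, for my own reference, is `COC(=O)c1ccc(-c2cc[c:4](-[c:6]3[n:7][o:9][c:3](=O)[o:1]3)o2)cc1>>COC(=O)c1ccc(-c2cc[c:4]([N:7]=[C:6]=[O:1])o2)cc1.O=[C:3]=[O:9]`. As drawn, from left to right, this step is a loss of carbon dioxide from a dioxazolone to an isocyanate (the Lossen type).

Reading the drawing atom by atom. The five-membered ring runs C6, N7, O9, C3, O1 and back to C6, and C3 also bears a carbonyl oxygen outside the ring. C6 is bonded to C4, a carbon of the furan. The furan's other carbon next to its oxygen carries a phenyl ring with a methyl ester, and none of the changing bonds touches that part. C4-N7 forms, while C4-C6, N7-O9 and C3-O1 break. C3 leaves with O9 and the carbonyl oxygen as carbon dioxide, where O9-C3 rises to a double bond. C6 stays behind between N7 and O1 as the central carbon of the isocyanate, where C6-O1 rises to a double bond.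

The forecaster pictured C4 moving from C6 onto N7 as N7-O9 departs. It reasoned that the barrier would be set by the cost of stretching N7-O9 before C4 had much bonding to nitrogen. Losing the conjugation between the furan and C6 should add to that cost. The forecaster argued that an electron-rich, polarizable furyl group should migrate well and lower the barrier. The forecaster judged that the balance of these would give the barrier. For the saddle point it expected N7-O9 to be strongly stretched and C4-N7 to be still long. Bond breaking should have advanced clearly, but bond formation should be only partial. An exothermic step should pull the structure toward the reactant side. The forecaster concluded that the transition state would be central.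

Now to the calculation. The setting, unless another is named: electronic energy, B3LYP-D3(BJ)/def2-TZVP//B3LYP-D3(BJ)/def2-SVP, the gas phase, with a barrier measured from the minimum at the reactant end of the path. How high is the climb? The calculation gives a 35.2 kcal/mol barrier in electronic energy above the minimum at the reactant end of the path at B3LYP-D3(BJ)/def2-TZVP//B3LYP-D3(BJ)/def2-SVP in the gas phase. The blind forecast of 31.0 kcal/mol for the barrier in electronic energy above the minimum at the reactant end of the path at B3LYP-D3(BJ)/def2-TZVP//B3LYP-D3(BJ)/def2-SVP in the gas phase turned out 4.2 kcal/mol too low. Over the full path the step comes to a -49.5 kcal/mol reaction energy in electronic energy between the minima at the two ends of the path at B3LYP-D3(BJ)/def2-TZVP//B3LYP-D3(BJ)/def2-SVP in the gas phase.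

On to the geometry, starting with the nitrogen-oxygen link. The ring has an N7-O9 distance of 1.41 Å at the reactant end of the path. The optimised saddle point has an N7-O9 distance of 1.94 Å at the transition state. The forecast of 1.95 Å for N7-O9 turned out 0.01 Å too long, which counts as a hit.

Next, the new bond. The saddle point has a C4-N7 distance of 2.08 Å. The forecast of 2.15 Å for C4-N7 turned out 0.07 Å too long, which counts as a hit. The isocyanate has a C4-N7 distance of 1.36 Å at the product end of the path.

Two breaking bonds remain. The ring's carbon-oxygen link has a C3-O1 distance of 1.38 Å at the reactant end of the path and then a C3-O1 distance of 1.98 Å at the transition state. The link from the furan to the ring has a C4-C6 distance of 1.44 Å at the reactant end of the path and then a C4-C6 distance of 1.49 Å at the transition state.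

Bond orders and charges next. Charges are IAO charges and bond orders are Wiberg bond orders in the IAO basis, at B3LYP-D3(BJ)/def2-SVP. In the ring, the saddle point has a bond order of 0.35 for N7-O9 at the transition state beside a bond order of 0.28 for C3-O1. At the furan carbon it has a bond order of 0.21 for C4-N7 and a bond order of 0.90 for C4-C6. The two bonds headed for double bonds show a bond order of 1.62 for O9-C3 and a bond order of 1.44 for C6-O1.

The two ring oxygens are worth a note as well. At O9 the path has -0.21 e on O9 at the reactant end of the path and then -0.32 e on O9 at the transition state. At O1 it has -0.29 e on O1 at the reactant end of the path and then -0.44 e on O1 at the transition state.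

What shape does the path have, and how far has each bond come? The path has a single stage. N7-O9 has covered 65% of the way to its product bond order at the transition state, and C3-O1 has covered 71% of the way to its product bond order. For the two bonds at the furan carbon, C4-N7 has covered 18% of the way to its product bond order, and C4-C6 has covered 18% of the way to its product bond order. On average the four forming and breaking bonds stand at 43% of their change in bond order, with a synchronicity of 0.61 at the transition state. The blind forecast that the transition state would be central holds: the saddle point is central. On the same geometries the more reliable ωB97M-V/def2-TZVP gives this step a barrier of 42.9 kcal/mol and a reaction energy of -43.4 kcal/mol.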